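Which bonds have to be made and broken here, atom label by atom label? Read them off the step: `O=C(C(F)(F)F)[C@@H:7]1[CH2:2][C@@H:11]2[CH:1]=[CH:3][C@H:6]1[CH:10]=[CH:4]2>>O=C(C(F)(F)F)[CH:7]=[CH2:2].[cH:11]1[cH:1][cH:3][cH:6][cH:10][cH:4]1`. The step drawn here, read from left to right, is a retro-Diels-Alder loss of an alkene from a bicyclooctadiene to an arene.

Take the reactant, `O=C([C@@H:7]1[CH2:2][C@H:11]2[CH:4]=[CH:10][C@@H:6]1[CH:3]=[CH:1]2)C(F)(F)F`, as a skeleton of eight carbons. C11 and C6 are its bridgeheads, and each carries one hydrogen. Three bridges run between them: C1 and C3 joined by a double bond, C4 and C10 joined by a double bond, and the saturated pair C2 and C7. Trace the connections with care: C1, C4 and C2 stand on C11, while C3, C10 and C7 stand on C6. Every ring you can draw through two of the bridges has six members.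

What sits at the reacting atoms? C2 is a methylene carbon with two hydrogens. C7 bears one hydrogen and the one substituent of the molecule, a carbonyl group whose carbon also carries a trifluoromethyl group. Each of C1, C3, C4 and C10 bears one hydrogen.

Which bonds break? Two, both single: C11-C2 and C6-C7. Is a bond made between atoms that were apart? None is: every other change lies in a bond already there. C7-C2, drawn single in the reactant, rises to a double bond. C11-C1, C11-C4, C3-C6 and C6-C10, also drawn single, gain double-bond character. C1-C3 and C10-C4, drawn double, give up double-bond character.

Two molecules stand on the right. The new ring is benzene, `[cH:11]1[cH:1][cH:3][cH:6][cH:10][cH:4]1`, made up of C11, C1, C3, C6, C10 and C4, with one hydrogen on each. The alkene `[CH2:2]=[CH:7]C(=O)C(F)(F)F` holds the new double bond, with C2 as its methylene end and the carbonyl group still on C7.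

Counted from the reactant at its lowest located minimum; in this class one molecule passes through the saddle point; all at B3LYP-D3(BJ)/def2-SVP, geometries and harmonic frequencies too, as an ideal gas at 298.15 K and 1 atm. The Gibbs free energy of activation is the electronic barrier plus the changes in zero-point energy and thermal enthalpy, plus the entropy term, which is minus the temperature times the change in entropy. The barrier goes from 18.2 kcal/mol in electronic energy to 16.0 kcal/mol in free energy: by -2.2 kcal/mol. By itself the entropy term is -0.5 kcal/mol: on one molecule's way to the saddle point, translation and nearly all rotation stay as they were. In the 113 reactions counted for this class the median correction is -3.0 kcal/mol, four in five from -3.4 kcal/mol to -2.7 kcal/mol; here it lies over that range. Taking 3.0 kcal/mol off the electronic barrier of each of these reactions gave the one in free energy to within 0.4 kcal/mol in at least four cases in five: the margin to keep. 18.2 kcal/mol less 3.0 kcal/mol leaves 15.2 kcal/mol; computed: 16.0 kcal/mol; the gap, 0.8 kcal/mol, lies outside the margin. On the same geometries the more reliable ωB97M-V/def2-TZVP gives this step an electronic barrier of 26.8 kcal/mol.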